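`N#CC[CH:5]=[CH2:1].C1CCC([C:6](=[O:8])[O:3][OH:2])C1`

Question: what does exchanging the group on C6 of a peracid do to its transfer of oxygen to an alkene?

Answer: the alkene `[CH2:1]=[CH:5]CC#N` is common to both reactions, with a cyano group one methylene away from C5 and a bare methylene end at C1. The peracid carries a cyclopentyl group on C6 in `[O:8]=[C:6]([O:3][OH:2])C1CCCC1` and a pentafluorophenyl group on C6 in `[O:8]=[C:6]([O:3][OH:2])c1c(F)c(F)c(F)c(F)c1F`. C6 also bears O8 and O3, O3 bears O2, and O2 bears H2. The cyclopentyl member runs as `N#CC[CH:5]=[CH2:1].C1CCC([C:6](=[O:8])[O:3][OH:2])C1>>N#CC[C@@H:5]1[CH2:1][O:2]1.C1CCC([C:6]([OH:8])=[O:3])C1`. C1-O2, C5-O2 and H2-O8 form, while O2-H2 and O2-O3 break. No bond to C6 forms or breaks as drawn; O3-C6 rises to a double bond and C6-O8 drops to a single bond, as does C1-C5. The varied group therefore sits on an atom next to two reacting oxygens.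

The forecaster reasoned that the reactivity of O2 would depend on how well the departing fragment takes up the electron density left on O3. It thought the cyclopentyl group mildly electron-releasing and expected a relatively weak electrophile. The forecaster expected the five fluorines to pull electrons through the ring away from C6 and to make O2 more electrophilic. It concluded that the pentafluorophenyl member should have the lower barrier. The forecaster also guessed a figure for the gap.

Energies are given in electronic energy at ωB97M-V/def2-TZVP//B3LYP-D3(BJ)/def2-SVP in the gas phase and a barrier is counted from the separated molecules, unless something else is named. The blind forecast that the pentafluorophenyl member would have the lower barrier holds: the barrier in electronic energy above the separated molecules at ωB97M-V/def2-TZVP//B3LYP-D3(BJ)/def2-SVP in the gas phase for the cyclopentyl member, 28.0 kcal/mol, is higher than that for the pentafluorophenyl member, 24.3 kcal/mol. On the size of the gap, the blind forecast of 3.0 kcal/mol for the gap by which the pentafluorophenyl member would lie below the other, both barriers taken in electronic energy above the separated molecules at ωB97M-V/def2-TZVP//B3LYP-D3(BJ)/def2-SVP in the gas phase, came out 0.7 kcal/mol too small, which counts as a hit. Counted directly, the barrier in electronic energy above the separated molecules at ωB97M-V/def2-TZVP//B3LYP-D3(BJ)/def2-SVP in the gas phase of the pentafluorophenyl member lies 3.7 kcal/mol below that of the cyclopentyl member.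

Now the transition states. By bond order is meant the Wiberg bond order in the IAO basis, by charge the IAO charge, at B3LYP-D3(BJ)/def2-SVP. The transition state is early in both members. O3 stands on C6. The next bond to ask about is O2-O3. O2-O3 is further along than O2-H2 at the transition state of the cyclopentyl member, and at the transition state of the pentafluorophenyl member, O2-H2 is less advanced than O2-O3. For the bond forming at O8, at the transition state of the cyclopentyl member, H2-O8 is less advanced than O2-O3, and at the transition state of the pentafluorophenyl member, O2-O3 is further along than H2-O8. Then come the alkene carbons. At the transition state of the cyclopentyl member, O2-H2 is less advanced than C1-O2, and at the transition state of the pentafluorophenyl member, C1-O2 is further along than O2-H2. At C5, at the transition state of the cyclopentyl member, C5-O2 is further along than H2-O8, and at the transition state of the pentafluorophenyl member, C5-O2 and C1-O2 are about equally far along.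

Side by side, the two members are about the same in the share of its change in bond order that C1-O2 has made, the share of its change in bond order that C5-O2 has made, the share of its change in bond order that H2-O8 has made, the share of its change in bond order that O2-H2 has made, the share of its change in bond order that O2-O3 has made, the charge on C1, the charge on C5, the charge on O2, the charge on H2 and the charge on O3, all at the transition state. At O8, the atom that receives H2, the charge on O8 at the transition state of the pentafluorophenyl member, -0.49 e, is more positive than that at the transition state of the cyclopentyl member, -0.53 e. Where the step ends, the reaction energy in electronic energy between the separate, relaxed molecules of the two sides at ωB97M-V/def2-TZVP//B3LYP-D3(BJ)/def2-SVP in the gas phase for the cyclopentyl member, -48.5 kcal/mol, is higher than that for the pentafluorophenyl member, -50.5 kcal/mol. Finally, the barrier in electronic energy above the separated molecules at B3LYP-D3(BJ)/def2-SVP in the gas phase for the cyclopentyl member, 15.8 kcal/mol, is higher than that for the pentafluorophenyl member, 13.4 kcal/mol.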